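A forecaster working blind could see the drawn structures, the bonds that change, the level, the medium and the question asked, and could see no number of the calculation. The reaction as drawn is `C[S:1]Cc1ccc(Cl)cc1.C#C[CH2:5][Br:2]>>C#C[CH2:5][S@@+:1](C)Cc1ccc(Cl)cc1.[Br-:2]`. As drawn, from left to right, this step is a bimolecular alkylation of a sulfide by an alkyl halide to a sulfonium salt. Partner A is `C[S:1]Cc1ccc(Cl)cc1`, which bears S1, and partner B is `C#C[CH2:5][Br:2]`, which bears Br2 and C5.

In partner A, S1 carries a methyl group and a benzyl group whose ring has a chlorine para to the methylene. In partner B, C5 is a methylene carbon bonded to Br2 and to one end of a carbon-carbon triple bond. S1-C5 forms and C5-Br2 breaks in the same step. On the product side, S1 bears three carbon groups and a formal positive charge, and the bromine stands alone as a bromide anion.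

The forecaster reasoned that S1 would attack C5 from the side opposite Br2 in a single motion. It reasoned that the remote chlorine should make the sulfur a slightly weaker nucleophile. The forecaster argued that soft, polarizable sulfur should still pair well with a carbon bearing bromine. The triple bond next to C5 was thought to be the key feature of partner B. The forecaster expected its pi system to overlap with the orbital developing at C5, and that overlap should stabilise the transition state. The barrier was expected to lie below that of an unactivated alkyl bromide, and bromide should be a good leaving group. The forecaster reasoned that charge must be created on the way from two neutral molecules to an ion pair. The forecaster concluded that C5-Br2 should be stretched well beyond its normal length at the transition state, while S1-C5 should stay clearly longer than a formed bond. The forecaster judged the transition state to be central.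

The calculation starts with the shape of the path. The path runs in one stage, and the saddle point has a single imaginary frequency of 350i cm-1. The three atoms of the exchange form an angle S1-C5-Br2 of 164° at the transition state. Of the stretching of the two forming and breaking bonds in the imaginary mode, S1-C5 makes up 54%.

The breaking bond comes next. The path opens with C5-Br2 at 2.00 Å at the reactant end of the path, and the saddle point has C5-Br2 at 2.57 Å at the transition state. The forecast of 2.45 Å for C5-Br2 came out 0.12 Å too short, which counts as a hit. For the forming bond, the path holds S1-C5 at 1.84 Å at the product end of the path, and the optimised saddle point has S1-C5 at 2.52 Å at the transition state. The forecast of 2.35 Å for S1-C5 came out 0.17 Å too short.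

Distances are one measure of progress, and electron sharing is another. For that second measure, by bond order is meant the Wiberg bond order in the IAO basis, by charge the IAO charge, at B3LYP-D3(BJ)/ma-def2-SVP (with p functions on hydrogen). The saddle point carries S1-C5 with a bond order of 0.36 at the transition state and C5-Br2 with a bond order of 0.41. S1-C5 has covered 38% of the way to its product bond order, and C5-Br2 has covered 58% of the way to its product bond order. On average the two forming and breaking bonds stand at 48% of their change in bond order, with a synchronicity of 0.79 at the transition state. The blind forecast that the transition state would be central holds: the saddle point is central.

The partners themselves are the next subject. Between their frontier orbitals, the gap from the HOMO of partner A to the LUMO of partner B at B3LYP-D3(BJ)/ma-def2-SVP (with p functions on hydrogen), 4.8 eV, is smaller than the gap from the HOMO of partner B to the LUMO of partner A at B3LYP-D3(BJ)/ma-def2-SVP (with p functions on hydrogen), 6.8 eV. Charge passes between them as well: partner A has given up 0.35 e of charge at the transition state, and partner B has taken up 0.35 e of charge at the transition state.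

The energies remain. What follows is electronic energy at ωB97M-V/def2-TZVP on geometries from B3LYP-D3(BJ)/ma-def2-SVP (with p functions on hydrogen) in a conductor-like polarizable continuum model of acetonitrile wherever nothing else is named, with each barrier counted from the separated molecules; the geometries were optimised in that medium too. Reshaping the two partners for the saddle point has a price: the electronic distortion energy of partner B at B3LYP-D3(BJ)/ma-def2-SVP (with p functions on hydrogen) in a conductor-like polarizable continuum model of acetonitrile, 19.6 kcal/mol, is larger than that of partner A, 0.5 kcal/mol. Against this stands an electronic interaction energy of -12.5 kcal/mol between the two distorted partners at the transition state at B3LYP-D3(BJ)/ma-def2-SVP (with p functions on hydrogen) in a conductor-like polarizable continuum model of acetonitrile. The 0.5 kcal/mol of electronic energy to distort partner A, the 19.6 kcal/mol of electronic energy to distort partner B and the electronic interaction energy of -12.5 kcal/mol between them add up to the barrier of 7.6 kcal/mol in electronic energy above the separated molecules at B3LYP-D3(BJ)/ma-def2-SVP (with p functions on hydrogen) in a conductor-like polarizable continuum model of acetonitrile. Between the two ends of the step lies a reaction energy in electronic energy between the separate, relaxed molecules of the two sides at ωB97M-V/def2-TZVP//B3LYP-D3(BJ)/ma-def2-SVP (with p functions on hydrogen) in a conductor-like polarizable continuum model of acetonitrile that comes to -5.7 kcal/mol. The climb itself comes out as a barrier of 17.1 kcal/mol in electronic energy above the separated molecules at ωB97M-V/def2-TZVP//B3LYP-D3(BJ)/ma-def2-SVP (with p functions on hydrogen) in a conductor-like polarizable continuum model of acetonitrile. The blind forecast of 17.0 kcal/mol for the barrier in electronic energy above the separated molecules at ωB97M-V/def2-TZVP//B3LYP-D3(BJ)/ma-def2-SVP (with p functions on hydrogen) in a conductor-like polarizable continuum model of acetonitrile came out 0.1 kcal/mol too low, which counts as a hit.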